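Exam question: trace the step `C=CC[N:6]=[N+:5]=[N-:3].CC(=O)[C:9](C)=[CH2:8]>>C=CC[N:6]1[N:5]=[N:3][C@@:9](C)(C(C)=O)[CH2:8]1` along its path and state how high its barrier is and where its transition state lies.

Two bonds have to be made: N6-C8 and N3-C9. No bond is broken outright: every atom of the two reactants stands in the one product. The double bond C8-C9 drops to a single bond. N6-N5, drawn double in the azide, drops to a single bond. N5-N3 is drawn double on both sides. In the azide, N5 carries the formal positive charge and N3 the formal negative charge, and N6 carries a three-carbon chain whose terminal double bond is drawn alike on both sides. C8 is the methylene end of the other reactant, and C9 bears a methyl group and an acetyl group. The drawn product has a ring of five atoms, N6, N5, N3, C9 and C8, and C9 is a stereocentre in it. The carbonyl group on C9 takes part in none of the drawn bond changes.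

As drawn, from left to right, this step is a 1,3-dipolar cycloaddition of an azide to an alkene.

Here the level is B3LYP-D3(BJ)/def2-SVP in the gas phase, energies are told in electronic energy and a barrier is measured from the complex of the two partners, save where something else is named. The bond orders are of Wiberg's kind, in the IAO basis and the charges are IAO charges.

The atoms to watch are N6 and C8, and N3 and C9: at 3% of the stretch of the path in which the bonds change, the electronic energy at B3LYP-D3(BJ)/def2-SVP in the gas phase is 6.4 kcal/mol above the complex of the two partners, with N6-C8 at 2.46 Å (bond order 0.08), N3-C9 at 2.72 Å (0.04).

How high does the path climb? The calculation gives a 14.4 kcal/mol barrier at B3LYP-D3(BJ)/def2-SVP in the gas phase, in electronic energy, above the complex of the two partners. Beside it stands a 19.0 kcal/mol barrier at ωB97M-V/def2-TZVP//B3LYP-D3(BJ)/def2-SVP in the gas phase, in electronic energy, above the complex of the two partners.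

Where on the path does the transition state lie? The transition state is reached at 42% of the stretch of the path in which the bonds change.

How far have the two forming bonds changed there? At the transition state the two forming bonds stand, on average, at 34% of their change in bond order; under 40% counts as early and over 60% as late, so it is early; the per cent of the stretch measures something else, the place on the way.

Along the path the bonds change in one stage.

In the optimised transition state the carbonyl group on C9 is s-cis: its oxygen stands on the same side of its bond to C9 as the double bond C8-C9.

Now N6-C8 and N3-C9 once more: at 98% of the stretch of the path in which the bonds change, the electronic energy at B3LYP-D3(BJ)/def2-SVP in the gas phase is 17.2 kcal/mol below the complex of the two partners, with N6-C8 at 1.49 Å (bond order 0.94), N3-C9 at 1.64 Å (0.86).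

The path goes on beyond the point at 98% of that stretch: the energy there is still 5.6 kcal/mol above the minimum at the product end of the path.

The step has a reaction energy of -22.8 kcal/mol at B3LYP-D3(BJ)/def2-SVP in the gas phase, in electronic energy, between the minima at the two ends of the path.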